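`[CH:9]#[N+:7][O-:1].COC(=O)C1=CC(=O)[CH:6]=[CH:8]C1=O`

Note to self: five reacting atoms make up the ring at the saddle point, C9, N7, O1, C8 and C6, in this step: `[CH:9]#[N+:7][O-:1].COC(=O)C1=CC(=O)[CH:6]=[CH:8]C1=O>>COC(=O)C1=CC(=O)[C@@H:6]2[CH:9]=[N:7][O:1][C@@H:8]2C1=O`. Reading the left side, C9 carries one hydrogen and is triple-bonded to N7, which bears a formal plus charge, and O1 bears a formal minus charge. The other partner has a six-membered ring with two ketone groups and two carbon-carbon double bonds. The ester group stands on one of those double bonds, and C6-C8 is the other. Two bonds form: C9-C6 and O1-C8. C9-N7 is drawn triple on the left and double on the right; C6-C8 is drawn double on the left and single on the right.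

The step drawn here, read from left to right, is a 1,3-dipolar cycloaddition of a nitrile oxide to an alkene.

The saddle point and the minima on both sides were optimised at B3LYP-D3(BJ)/def2-SVP, and every other level here is a single point on those geometries. The level is B3LYP-D3(BJ)/def2-SVP in the gas phase, the energies are given in electronic energy and a barrier is counted from the separated molecules, unless something else is named. What does each other level do to the barrier, and how high is the barrier at each one?

Start with the two levels that keep the functional of the geometry and swap the basis set. In electronic energy in the gas phase, the change from B3LYP-D3(BJ)/def2-SVP to B3LYP-D3(BJ)/6-31G(d)//B3LYP-D3(BJ)/def2-SVP lowers the barrier, counted from the separated molecules, by 1.7 kcal/mol. Next, in electronic energy in the gas phase, the change from B3LYP-D3(BJ)/def2-SVP to B3LYP-D3(BJ)/def2-TZVP//B3LYP-D3(BJ)/def2-SVP raises the barrier, counted from the separated molecules, by 2.4 kcal/mol.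

The three remaining levels swap both functional and basis set. In electronic energy in the gas phase, the change from B3LYP-D3(BJ)/def2-SVP to M06-2X/def2-TZVP//B3LYP-D3(BJ)/def2-SVP raises the barrier, counted from the separated molecules, by 7.1 kcal/mol. Then, in electronic energy in the gas phase, the change from B3LYP-D3(BJ)/def2-SVP to ωB97X-D/6-311+G(d,p)//B3LYP-D3(BJ)/def2-SVP raises the barrier, counted from the separated molecules, by 4.6 kcal/mol. And for the last of them, in electronic energy in the gas phase, the change from B3LYP-D3(BJ)/def2-SVP to ωB97X-D/def2-TZVP//B3LYP-D3(BJ)/def2-SVP raises the barrier, counted from the separated molecules, by 6.4 kcal/mol.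

Now the barriers themselves, in the same order of levels. One set of structures, the saddle point and the minima on both sides as optimised at B3LYP-D3(BJ)/def2-SVP, gives a barrier in electronic energy above the separated molecules in the gas phase of 6.3 kcal/mol at B3LYP-D3(BJ)/def2-SVP, 4.6 kcal/mol at B3LYP-D3(BJ)/6-31G(d), 8.7 kcal/mol at B3LYP-D3(BJ)/def2-TZVP, 13.4 kcal/mol at M06-2X/def2-TZVP, 10.9 kcal/mol at ωB97X-D/6-311+G(d,p) and 12.7 kcal/mol at ωB97X-D/def2-TZVP.

What about the product side of the step? The geometry's own level gives a reaction energy that comes to -34.3 kcal/mol between the separate, relaxed molecules of the two sides, in electronic energy at B3LYP-D3(BJ)/def2-SVP in the gas phase. The same order of levels starts with a reaction energy that comes to -38.7 kcal/mol between the separate, relaxed molecules of the two sides, in electronic energy at B3LYP-D3(BJ)/6-31G(d)//B3LYP-D3(BJ)/def2-SVP in the gas phase. Next comes a reaction energy that comes to -31.0 kcal/mol between the separate, relaxed molecules of the two sides, in electronic energy at B3LYP-D3(BJ)/def2-TZVP//B3LYP-D3(BJ)/def2-SVP in the gas phase. The calculation then has a reaction energy that comes to -38.2 kcal/mol between the separate, relaxed molecules of the two sides, in electronic energy at M06-2X/def2-TZVP//B3LYP-D3(BJ)/def2-SVP in the gas phase. After that stands a reaction energy that comes to -39.3 kcal/mol between the separate, relaxed molecules of the two sides, in electronic energy at ωB97X-D/6-311+G(d,p)//B3LYP-D3(BJ)/def2-SVP in the gas phase. The list closes with a reaction energy that comes to -37.6 kcal/mol between the separate, relaxed molecules of the two sides, in electronic energy at ωB97X-D/def2-TZVP//B3LYP-D3(BJ)/def2-SVP in the gas phase.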